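`[Pd:5](<-[P:4](C)(C)C)([Br:1])[CH2:2][CH2:3]c1c(cccc1)Oc1ccnc2c1c(c(C(=O)N)s2)N`

How high is the barrier when H3 passes from C3 to Pd5? The step is drawn here: `[Pd:5](<-[P:4](C)(C)C)([Br:1])[CH2:2][CH2:3]c1c(cccc1)Oc1ccnc2c1c(c(C(=O)N)s2)N>>[PdH:5]<-1(<-[P:4](C)(C)C)(<-[CH2:2]=[CH:3]1c1ccccc1Oc1ccnc2c1c(c(C(N)=O)s2)N)[Br:1]`. The change drawn is a beta-hydride elimination at palladium. The chain from Pd5 runs through the methylene C2 to C3, which bears a benzene ring; the adjacent position of that ring carries an ether oxygen leading to fused pyridine and thiophene rings, and the thiophene ring holds an amino group and a primary amide. The source of both geometries and energies is a neural network potential named OrbMol v2. In the starting complex Pd5 bears trimethylphosphine and bromide. At the start H3 and C3 are held by Pd5 in an agostic contact, which the drawing leaves out. In the drawing Pd5-H3 forms while C3-H3 breaks; C3 joins Pd5 as part of the bound alkene. At the start C2 stands across Pd5 from P4, at the end the former H3 from Br1, and no rearranged form was calculated.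

A blind forecast saw a note on the starting form, the drawing and the kind of step, and no number. It reasoned that the agostic contact had already stretched C3-H3 and begun Pd5-H3, leaving H3 only to slide from C3 onto Pd5 while C2 and C3 rotated into a side-on alkene. It judged that the strongly donating phosphine opposite the alkyl carbon C2 weakened Pd5-C2 and helped it turn into the softer alkene contact, while the weakly donating bromide opposite the agostic site kept that site electron-poor and ready to accept a hydride, and both points argued for a low barrier. It also noted that the aryl ring on C3 made the new alkene styrene-like and stabilised the late part of the path, although the large ether group beside the ring attachment might cost a little as the alkene turned into the coordination plane. For the product, it weighed a new metal-hydride bond and a bound alkene against the lost carbon-hydrogen and metal-alkyl bonds and, regarding palladium hydrides as not strongly favoured, placed the finish slightly uphill. At the saddle point, it pictured a fairly late transfer, with Pd5-H3 near its final length and C3-H3 substantially broken.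

The calculation followed the atoms along the whole path. At the outset C3-H3 is 1.20 Å, at the top 1.63 Å, and the guess of 1.50 Å for C3-H3 at the saddle turned out 0.13 Å too short. Pd5-H3 is 1.57 Å at the top and 1.54 Å at the finish, and the guess for Pd5-H3 in the transition state, 1.59 Å, proved 0.02 Å too long. Pd5-C3 goes from 2.32 Å at the outset to 2.26 Å at the top, and Pd5-C2 stands at 2.12 Å at the top, against 2.01 Å at the outset and 2.28 Å at the finish. C2-C3 goes from 1.49 Å at the outset to 1.41 Å at the top and to 1.36 Å at the finish. Pd5-P4 runs from 2.36 Å through 2.30 Å at the top to 2.24 Å, and at the top Pd5-Br1 is 2.49 Å; it is 2.44 Å at the outset and 2.54 Å at the finish. OrbMol v2 aims to copy ωB97M-V/def2-TZVPD; a small network taught at this level on similar steps corrected its electronic energies. Zero-point energy is left out of the electronic energies, and a hydrogen moves in this step. Gas-phase electronic energy is meant, measured from the first minimum. The forward path crosses a 1.7 kcal/mol barrier. The barrier belongs to one starting conformer. For the barrier the guess came to 5.5 kcal/mol, 3.8 kcal/mol too high. The step ends 3.6 kcal/mol below its start, and on end minus start the forecaster said 3.0 kcal/mol, which is 6.6 kcal/mol too high. One barrier of the step, forward or back, lies near the method's error.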